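For the reaction `[H]/[N:7]=[CH:3]\C.C=[C:8](N)/[C:9](C)=[N:4]\[H]>>C[C:9]#[N:4].C=[C:8](N)[CH:3](C)[NH2:7]`, how high is the barrier, and how long are the four forming and breaking bonds at the transition state? Give the answer in the following convention. The RGD1 data set reports no path followed from this saddle point at a DFT level; it assigned the saddle point to this reaction with a trained classifier. The saddle point and the energies are the set's: electronic energies at B3LYP-D3/TZVP in the gas phase, each side as the set optimised it, each molecule on its own. Ours, at B3LYP-D3(BJ)/def2-SVP on the set's geometries, are the bond orders (Wiberg, IAO basis) and the IAO charges.

Begin with the drawn structures. One reactant, `[H]/[N:7]=[CH:3]\C`, is an imine whose carbon C3 carries a methyl group and whose nitrogen is N7. The other reactant, `C=[C:8](N)/[C:9](C)=[N:4]\[H]`, holds a second imine, in which C9 carries a methyl group and N4 carries H4, and C9 is bonded to C8, the alkene carbon that bears the amino group. The products are the nitrile `C[C:9]#[N:4]` and the amine `C=[C:8](N)[CH:3](C)[NH2:7]`.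

Which bonds change? In the product C8 is bonded to C3 and the former H4 sits on N7. The bonds C8-C3 and N7-H4 form, while C8-C9 and N4-H4 break. What remains of the second reactant is the nitrile, in which C9 and N4 share a triple bond, and C3-N7 drops to a single bond.

What kind of transition state does this ask for? The reacting atoms C8, C3, N7, H4, N4 and C9 form a ring of six atoms, so all four changes can be read in one picture.

How far has each bond come in that picture? For the hydrogen, N4-H4 has made 84% of its change in bond order at the transition state, and N7-H4 has made 80% of its change in bond order. For the carbon skeleton, C8-C9 has made 36% of its change in bond order, and C8-C3 has made 35% of its change in bond order. Between the two carbon-carbon bonds, at the transition state, C8-C9 and C8-C3 are about equally far along. Where does that place the saddle point between the two sides? In the calculation the saddle point is central.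

How long are the four bonds? The optimised saddle point has lengths of 2.19 Å for C8-C3 and 1.05 Å for N7-H4 and 1.79 Å for C8-C9 and 1.72 Å for N4-H4 at the transition state.

How high is the barrier? The calculation finds a barrier above the separate reactants that comes to 47.5 kcal/mol. The balance between the two sides is a reaction energy of -11.3 kcal/mol. The way back has a reverse barrier of 58.8 kcal/mol above the separate products.

In short: a barrier of 47.5 kcal/mol above the separate reactants at B3LYP-D3/TZVP; C8-C3 at 2.19 Å and N7-H4 at 1.05 Å and C8-C9 at 1.79 Å and N4-H4 at 1.72 Å at the transition state.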